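`C1[CH:2]=[CH:9][CH:1]=[CH:4]1.O=C/[CH:5]=[CH:7]/Cl`

Let us start with the ring of atoms in which the bonds change. At the saddle point the reacting atoms form a ring of six: C2, C9, C1 and C4 from the diene `C1=CCC=C1`, C5 and C7 from its partner `O=C/C=C/Cl`. With labels the whole step is `C1[CH:2]=[CH:9][CH:1]=[CH:4]1.O=C/[CH:5]=[CH:7]/Cl>>O=C[C@H:5]1[C@H:2]2C[C@H:4]([CH:1]=[CH:9]2)[C@@H:7]1Cl`.

What do the drawn structures tell you? C2-C5 forms and C4-C7 forms, and these are the two new bonds. C2-C9 drops to a single bond, and C1-C4 drops to a single bond as well. C9-C1 rises to a double bond. C5-C7 drops to a single bond. C5 bears the aldehyde group and C7 bears the chlorine, and both keep them in the product `O=C[C@@H]1[C@@H](Cl)[C@H]2C=C[C@@H]1C2`. The saddle point that was located is the exo one, with the aldehyde's carbonyl group s-cis to the C5-C7 double bond.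

Now, what remains open? How high is the barrier, and how does that number depend on the level you name with it? You need a convention for the energies, and here it is: barriers are counted from the separated molecules; unless something else is named they are given in electronic energy, in the gas phase, at B3LYP-D3(BJ)/def2-SVP. The saddle point and the minima on both sides were optimised at that level, and every other level is a single point on those structures.

How high is the barrier at the geometry's own level? The calculation finds a barrier of 7.9 kcal/mol in electronic energy above the separated molecules at B3LYP-D3(BJ)/def2-SVP in the gas phase. And where does the step end? The product side comes with a -27.4 kcal/mol reaction energy in electronic energy between the separate, relaxed molecules of the two sides at B3LYP-D3(BJ)/def2-SVP in the gas phase.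

Take the second level now. On the same structures you get a barrier of 9.7 kcal/mol in electronic energy above the separated molecules at M06-2X/6-31G(d)//B3LYP-D3(BJ)/def2-SVP in the gas phase. Which way is the shift? Here going from B3LYP-D3(BJ)/def2-SVP to M06-2X/6-31G(d)//B3LYP-D3(BJ)/def2-SVP, in electronic energy in the gas phase, raises the barrier, counted from the separated molecules, by 1.8 kcal/mol. For the product side, the single points yield a -34.5 kcal/mol reaction energy in electronic energy between the separate, relaxed molecules of the two sides at M06-2X/6-31G(d)//B3LYP-D3(BJ)/def2-SVP in the gas phase.

The third level is treated in the same manner. Its single points lead to a barrier of 5.5 kcal/mol in electronic energy above the separated molecules at PBE0-D3(BJ)/def2-SVP//B3LYP-D3(BJ)/def2-SVP in the gas phase. For the product side it has a -37.3 kcal/mol reaction energy in electronic energy between the separate, relaxed molecules of the two sides at PBE0-D3(BJ)/def2-SVP//B3LYP-D3(BJ)/def2-SVP in the gas phase. And the shift in the barrier against the geometry's own level? In this case going from B3LYP-D3(BJ)/def2-SVP to PBE0-D3(BJ)/def2-SVP//B3LYP-D3(BJ)/def2-SVP, in electronic energy in the gas phase, lowers the barrier, counted from the separated molecules, by 2.4 kcal/mol.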